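Start with the bonds that form and break in this step: `[Rh+2:2]<-1<-2<-3<-4(<-[n:5]5c(-c6[cH:6]cn[nH]6)c(COc6c(C=O)cc(nc6)OC)ccc5)(<-[cH]5[cH]4[cH]3[cH]1[cH-]52)[O:4]C(C(C)(C)C)=[O:1]>>[Rh+2:2]<-1<-2<-3<-4<-5([c:6]6c([nH]nc6)-c6c(COc7c(C=O)cc(OC)nc7)ccc[n:5]65)(<-[O:4]=C([OH:1])C(C)(C)C)<-[cH]5[cH]1[cH-]4[cH]3[cH]52`. By the drawing, Rh2-C6 and H6-O1 form, and C6-H6 breaks. In kind, the step is a metalation of an aromatic carbon by rhodium, with the proton passed to a bound carboxylate. What sits on the metal? In the starting complex Rh2 holds cyclopentadienyl and pivalate. The pivalate reaches Rh2 through O4 alone and leaves O1 free, while the pyridine nitrogen N5 sits on Rh2 as well, with the pyrazole on the neighbouring ring carbon. The neural network potential OrbMol v2 yielded energies and coordinates. Though it is not drawn, at the start C6 is in contact with Rh2. The system is a cation with one charge, treated without a counterion. Opening the carboxylate chelate comes before this step and is not in the barrier. You can also trace the new ring in the end structure: a five-membered ring runs through Rh2, N5, a pyridine carbon, a pyrazole carbon and C6. Pivalic acid stays on Rh2 through its carbonyl oxygen O4, and the former H6 now sits on O1. The other side of the pyridine carries a methylene ether leading to a second pyridine, which bears formyl and methoxy groups.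

The forecaster was given the drawing, the type of step and a note on the start, and no number. It took the centre for a cationic half-sandwich rhodium, left fairly electrophilic by a ring that donated only modestly, and it saw O1 as a strongly basic internal acceptor, enriched by the alkyl group of the pivalate. N5 anchored the substrate and held C6 against the metal, so it reasoned that no ligand had to leave and that little reorganisation was needed. C6, the electron-rich carbon of the pyrazole, could donate strongly to rhodium while its hydrogen crossed in one concerted movement through a six-membered saddle point, and the forecaster therefore looked for a low barrier, lower than for a plain benzene ring. It judged the step mildly downhill, setting a strong rhodium-aryl bond, a favourable chelate and the acid held through O4 against what a gas-phase cation loses when the carboxylate charge is neutralised. At the transition state it pictured the metal-carbon bond nearly formed and C6-H6 clearly stretched, with the hydrogen roughly midway to O1.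

Now set that thinking against the calculation. OrbMol v2 was fitted to ωB97M-V/def2-TZVPD; a small network taught at this level on like steps corrected the electronic energies. Zero-point energy is left out of the electronic energies, while a hydrogen moves in this step. How high is the climb? Gas-phase electronic energy is meant, measured from the starting minimum. The step crosses a saddle point 8.6 kcal/mol above the start. One initial conformer underlies the barrier. On the barrier the forecaster said 10.0 kcal/mol, which is 1.4 kcal/mol too high. Counted from the start, the final form is 10.6 kcal/mol lower. The forecast of -5.0 kcal/mol for the end minus the start was 5.6 kcal/mol too high. The same profile holds 19.2 kcal/mol for the reverse step.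

What happens at the metal? Rh2-C6 is 2.36 Å in the starting form, 2.14 Å at the top of the barrier and 2.00 Å in the final form. For Rh2-C6 at the saddle point the guess stood at 2.15 Å, 0.01 Å too long. At the top of the barrier Rh2-O4 is 2.06 Å; it is 2.02 Å in the starting form and 2.12 Å in the final form. The angle O4-Rh2-C6 is 97° at the top of the barrier. The angle N5-Rh2-C6 is 78° at the top of the barrier and 78° in the final form. And the hydrogen? C6-H6 is 1.08 Å in the starting form and 1.28 Å at the top of the barrier. The forecast of 1.34 Å for C6-H6 in the transition structure proved 0.06 Å too long. At the top of the barrier H6-O1 is 1.35 Å, in the final form 0.98 Å. The angle C6-H6-O1 is 176° at the top of the barrier. Only this step of the cycle was calculated.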